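A: Start from the drawing, `C[N:3]([C:7](N)=[O:1])[C@H:9](C)O`. N3 carries a methyl group, the carbonyl carbon C7 and the stereocentre C9. C7 bears an amino group and the double bond to O1. C9 bears a methyl group, a hydroxyl group and a hydrogen.

B: And the product?

A: `C/[N:3]=[C:7](\N)[O:1][C@H:9](C)O`. C9 keeps its methyl and hydroxyl groups but now hangs on O1. The C9-N3 bond breaks and the C9-O1 bond forms. N3-C7 rises to a double bond, while C7-O1 drops to a single bond.

B: So the carbon group moves from the nitrogen to the oxygen across C7. Which atoms take part at the saddle point?

A: O1, C7, N3 and C9, and at the transition state they close a ring of four atoms. Nothing else in the molecule changes its bonding.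

B: Then my questions are these. How high is the barrier for such a shift? How far does that number depend on the level at which it is evaluated? And where do the geometries come from?

A: The convention comes before any energy: the level is B3LYP-D3(BJ)/def2-SVP in the gas phase and the energies are given in electronic energy, unless something else is named; a barrier is counted from the minimum at the reactant end of the path. The saddle point and the minima on both sides were optimised there, and every other level is a single point on those structures.

B: Begin with the geometry's own level, then.

A: For the climb the calculation finds a 62.9 kcal/mol barrier in electronic energy above the minimum at the reactant end of the path at B3LYP-D3(BJ)/def2-SVP in the gas phase. Between the two ends of the path it has a reaction energy of 21.1 kcal/mol in electronic energy between the minima at the two ends of the path at B3LYP-D3(BJ)/def2-SVP in the gas phase.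

B: Next, the level with the same name minus the dispersion term?

A: There the shift of C9 meets a 62.1 kcal/mol barrier in electronic energy above the minimum at the reactant end of the path at B3LYP/def2-SVP//B3LYP-D3(BJ)/def2-SVP in the gas phase. Against the starting level, going from B3LYP-D3(BJ)/def2-SVP to B3LYP/def2-SVP//B3LYP-D3(BJ)/def2-SVP, in electronic energy in the gas phase, moves the barrier, counted from the minimum at the reactant end of the path, by 0.8 kcal/mol, which counts as about the same. The product end comes with a reaction energy of 19.5 kcal/mol in electronic energy between the minima at the two ends of the path at B3LYP/def2-SVP//B3LYP-D3(BJ)/def2-SVP in the gas phase.

B: Now the two levels with the other basis set. Which do you take first?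

A: The one named after Minnesota, where the saddle point stands at a 66.8 kcal/mol barrier in electronic energy above the minimum at the reactant end of the path at M06-2X/def2-TZVP//B3LYP-D3(BJ)/def2-SVP in the gas phase. In the comparison, going from B3LYP-D3(BJ)/def2-SVP to M06-2X/def2-TZVP//B3LYP-D3(BJ)/def2-SVP, in electronic energy in the gas phase, raises the barrier, counted from the minimum at the reactant end of the path, by 3.9 kcal/mol. For the ends of the path this evaluation yields a reaction energy of 17.7 kcal/mol in electronic energy between the minima at the two ends of the path at M06-2X/def2-TZVP//B3LYP-D3(BJ)/def2-SVP in the gas phase.

B: And the remaining level, what does it give for product and barrier?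

A: The computed result for the product side is a reaction energy of 18.7 kcal/mol in electronic energy between the minima at the two ends of the path at ωB97M-V/def2-TZVP//B3LYP-D3(BJ)/def2-SVP in the gas phase. For the migration itself it is a 64.1 kcal/mol barrier in electronic energy above the minimum at the reactant end of the path at ωB97M-V/def2-TZVP//B3LYP-D3(BJ)/def2-SVP in the gas phase.

B: And its shift against the geometry's own level?

A: As for that, going from B3LYP-D3(BJ)/def2-SVP to ωB97M-V/def2-TZVP//B3LYP-D3(BJ)/def2-SVP, in electronic energy in the gas phase, raises the barrier, counted from the minimum at the reactant end of the path, by 1.2 kcal/mol.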